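In the azide `N#CC[N:4]=[N+:7]=[N-:2]` a cyanomethyl group sits on N4, one end of the three-nitrogen chain; N7 is the central nitrogen and carries the formal positive charge, and N2 is the free end with the formal negative charge. In the alkyne `C[C:9]#[C:6]C#N` the triple bond runs from C9, which bears a methyl group, to C6, which bears a cyano group. The two carbons are therefore unlike, and so are the two ends of the azide. The labelled reaction is `N#CC[N:4]=[N+:7]=[N-:2].C[C:9]#[C:6]C#N>>C[c:9]1[n:2][n:7][n:4](CC#N)[c:6]1C#N`.

Reading the product `C[c:9]1[n:2][n:7][n:4](CC#N)[c:6]1C#N` against the reactants, two bonds form: N4-C6 is a new bond and N2-C9 is a new bond. They join the substituted nitrogen to the cyano-bearing carbon and the free nitrogen to the methyl-bearing carbon, and a five-membered ring of three nitrogens and two carbons results. Nothing is split off.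

The saddle point and the minima on both sides were optimised at B3LYP-D3(BJ)/def2-SVP in the gas phase; every other level named below is a single point on those geometries. How high is the barrier at the geometry's own level? What do the other levels make of the same saddle point, and by how much does each of them differ from the starting value? What does each assign to the reaction energy?

As to conventions, barriers are counted from the separated molecules; unless something else is named they are given in electronic energy, in the gas phase, at B3LYP-D3(BJ)/def2-SVP. For the approach of the two molecules the optimisation yields a barrier of 13.8 kcal/mol in electronic energy above the separated molecules at B3LYP-D3(BJ)/def2-SVP in the gas phase. Next in the sequence stands a barrier of 17.2 kcal/mol in electronic energy above the separated molecules at B3LYP-D3(BJ)/def2-TZVP//B3LYP-D3(BJ)/def2-SVP in the gas phase. Turning to another level, the calculation finds a barrier of 17.4 kcal/mol in electronic energy above the separated molecules at M06-2X/6-31G(d)//B3LYP-D3(BJ)/def2-SVP in the gas phase. The fourth entry is a barrier of 17.7 kcal/mol in electronic energy above the separated molecules at ωB97X-D/def2-SVP//B3LYP-D3(BJ)/def2-SVP in the gas phase. The series closes with a barrier of 21.5 kcal/mol in electronic energy above the separated molecules at ωB97X-D/def2-TZVP//B3LYP-D3(BJ)/def2-SVP in the gas phase.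

The reaction energies are taken in the same order. The ring closure comes with a -67.6 kcal/mol reaction energy in electronic energy between the separate, relaxed molecules of the two sides at B3LYP-D3(BJ)/def2-SVP in the gas phase. Then there is a -60.3 kcal/mol reaction energy in electronic energy between the separate, relaxed molecules of the two sides at B3LYP-D3(BJ)/def2-TZVP//B3LYP-D3(BJ)/def2-SVP in the gas phase. The third value is a -72.7 kcal/mol reaction energy in electronic energy between the separate, relaxed molecules of the two sides at M06-2X/6-31G(d)//B3LYP-D3(BJ)/def2-SVP in the gas phase. The remaining two are a -74.8 kcal/mol reaction energy in electronic energy between the separate, relaxed molecules of the two sides at ωB97X-D/def2-SVP//B3LYP-D3(BJ)/def2-SVP in the gas phase and a -67.4 kcal/mol reaction energy in electronic energy between the separate, relaxed molecules of the two sides at ωB97X-D/def2-TZVP//B3LYP-D3(BJ)/def2-SVP in the gas phase.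

The shifts against the geometry's own level remain. Going from B3LYP-D3(BJ)/def2-SVP to B3LYP-D3(BJ)/def2-TZVP//B3LYP-D3(BJ)/def2-SVP, in electronic energy in the gas phase, raises the barrier, counted from the separated molecules, by 3.4 kcal/mol. Going from B3LYP-D3(BJ)/def2-SVP to M06-2X/6-31G(d)//B3LYP-D3(BJ)/def2-SVP, in electronic energy in the gas phase, raises the barrier, counted from the separated molecules, by 3.7 kcal/mol. Going from B3LYP-D3(BJ)/def2-SVP to ωB97X-D/def2-SVP//B3LYP-D3(BJ)/def2-SVP, in electronic energy in the gas phase, raises the barrier, counted from the separated molecules, by 4.0 kcal/mol. Going from B3LYP-D3(BJ)/def2-SVP to ωB97X-D/def2-TZVP//B3LYP-D3(BJ)/def2-SVP, in electronic energy in the gas phase, raises the barrier, counted from the separated molecules, by 7.7 kcal/mol.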